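`[CH2:5]=[N+:4]=[N-:7].CC(=O)C1=CC(=O)[CH:1]=[CH:6]C1=O`

The ring of atoms in which the bonds change holds five atoms, C5, N4 and N7 of one molecule and C1 and C6 of the other, in the reaction `[CH2:5]=[N+:4]=[N-:7].CC(=O)C1=CC(=O)[CH:1]=[CH:6]C1=O>>CC(=O)C1=CC(=O)[C@@H:1]2[N:7]=[N:4][CH2:5][C@@H:6]2C1=O`. As drawn, from left to right, this step is a 1,3-dipolar cycloaddition of a diazo compound to an alkene. The left side has two molecules. Diazomethane, `[CH2:5]=[N+:4]=[N-:7]`, is a chain of three heavy atoms: the methylene carbon C5, the central nitrogen N4 with a formal positive charge, and the terminal nitrogen N7 with a formal negative charge. The second molecule, `CC(=O)C1=CC(=O)[CH:1]=[CH:6]C1=O`, is an acetylbenzoquinone, a six-membered ring with two ketone carbonyl groups. C1 and C6 are the two ends of its ring alkene, each end bearing one hydrogen and flanked by a ring carbonyl group. The acetyl group stands on the ring carbon bonded to the carbonyl carbon next to C6, and this makes the two alkene carbons different. The right side has one molecule, `CC(=O)C1=CC(=O)[C@@H:1]2[N:7]=[N:4][CH2:5][C@@H:6]2C1=O`, a bicycle with a five-membered ring fused to the six-membered ring along C6-C1. C5-C6 is a new bond, joining the methylene carbon to the alkene end on the acetyl side. N7-C1 is the other new bond. C5-N4 drops to a single bond, and C6-C1 drops to a single bond. The formal charges on N4 and N7 are gone, and C1 and C6 are stereocentres as drawn. The geometries, the harmonic frequencies and the energies all come from one level, B3LYP-D3(BJ)/def2-SVP in the gas phase; the class is one in which two molecules become one; both reaction energies are taken between the separate, relaxed molecules of the two sides, the reactant side's energy being taken off the product side's. The correction of this step is +4.9 kcal/mol: its reaction energy is -25.8 kcal/mol in electronic energy and -20.9 kcal/mol with zero-point energy. Every vibration keeps some energy even at absolute zero, its zero-point energy; one molecule made from two has more vibrations than the two had together. Class aside, over 22,029 computed steps in which two molecules become one, none larger than 28 non-hydrogen atoms, the correction has a median of +4.5 kcal/mol, and four in five lie between +3.4 kcal/mol and +5.6 kcal/mol; where no class is known, add 4.5 kcal/mol to the electronic reaction energy and keep a margin of 1.1 kcal/mol. That margin comes from the classes counted, most of them cycloadditions, and holds less often outside them. Among 719 counted steps of this class the median correction is +4.9 kcal/mol; +4.1 kcal/mol to +5.6 kcal/mol holds four in five; the step told here stands inside that range. To estimate the reaction energy with zero-point energy of a further step of this class, add 4.9 kcal/mol to its electronic reaction energy and allow 0.8 kcal/mol (how far that range reaches from its median); the margins told here describe the correction's spread, not the reaction energy's accuracy. For this step the count of molecules alone leads to -21.3 kcal/mol, the calculation to -20.9 kcal/mol: a gap of 0.4 kcal/mol, inside the count's margin of 1.1 kcal/mol. With the class's median, -25.8 kcal/mol plus 4.9 kcal/mol, the estimate for this step, -20.9 kcal/mol, meets the computed value to the tenth; on this step the class's rule is the closer of the two.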